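The question is how far along its path the saddle point of this step lies, and how that stands among the steps of its class.

The groups on and next to the reacting atoms can be read off the drawn reaction, `O=c1o[cH:4][cH:5][cH:2][cH:3]1.C[N:9](C)/[CH:10]=[CH:7]/C=O>>C[N:9](C)[C@H:10]1[C@H:3]2C(=O)O[C@H:4]([CH:5]=[CH:2]2)[C@@H:7]1C=O`. On the left stands `O=c1[cH:3][cH:2][cH:5][cH:4]o1`, a six-membered ring that holds one ring oxygen with a carbonyl carbon beside it. Its other four ring atoms are the carbons C3, C2, C5 and C4, in that order, each with one hydrogen. C3 is bonded to the ring carbonyl carbon, and C4 is bonded to the ring oxygen, so the two ends of this chain of four carbons carry different neighbours. C2 and C5 stand inside the chain and bear nothing but hydrogen. On the right stands `C[N:9](C)/[CH:10]=[CH:7]/C=O`. Its double bond is C10-C7, and each of these two carbons carries one hydrogen. C10 bears the dimethylamino group through N9, which carries two methyl groups. C7 bears the formyl group. As drawn, the dimethylamino and formyl groups lie on opposite sides of the double bond.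

As drawn, from left to right, this step is a Diels-Alder reaction of a 2-pyrone with an alkene.

Two bonds form: C3-C10 and C4-C7. So the end of the chain beside the ring carbonyl carbon joins the carbon that bears nitrogen, and the end beside the ring oxygen joins the carbon that bears the formyl group. No bond is drawn as breaking. In the same step, C3-C2 drops to a single bond, C5-C4 drops to a single bond, C10-C7 drops to a single bond, and C2-C5 rises to a double bond. The product `C[N:9](C)[C@@H:10]1[C@@H:7](C=O)[C@H:4]2[CH:5]=[CH:2][C@@H:3]1C(=O)O2` is a bicycle. Its bridgeheads C3 and C4 are joined by three bridges: the ring carbonyl carbon with the ring oxygen, the double bond C2-C5, and the new link through C10 and C7. The ring oxygen stays on C4, and the ring carbonyl carbon stays on C3. A new ring runs through C3, C10, C7, C4, C5 and C2. C10 keeps the dimethylamino group, C7 keeps the formyl group, and C3, C4, C7 and C10 are drawn as stereocentres, each with its hydrogen.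

A bond's progress is the share made of its change in Wiberg bond order from end to end of the path; the energies, electronic, in the gas phase, at B3LYP-D3(BJ)/def2-SVP, count from the complex of the two partners. The step has a barrier of 27.8 kcal/mol and a reaction energy of +6.3 kcal/mol. At the saddle point C3-C10 measures 2.73 Å (bond order 0.17) and C4-C7 measures 1.80 Å (bond order 0.66).

At the saddle point the two forming bonds have come 44% of their way on the mean; its class, 181 steps computed alike, has a median of 40%, with eight of ten from 37% to 43%: this step lies at the upper edge of that span, within a point of its end. Cut in two at their median reaction energy, -14.4 kcal/mol, these steps stand so: the more downhill half has its saddle points at a median of 40%, the other half at 41%: within a point of each other: in this class the two halves do not part; this step is of the less downhill half. Three classes computed alike, in the order of their median reaction energies, each with that median and with the median of how far the bonds have come at its saddle points: a 1,2-shift of hydrogen in a singlet carbene, 127 steps: -55.2 kcal/mol, 48%; this step's class, 181 steps: -14.4 kcal/mol, 40%; a Diels-Alder reaction of an azine with an alkene, 422 steps: -5.7 kcal/mol, 42%. Within 3 points of the median of this step's class: there lie eight of ten or more of its steps, and so much a next step of the class has to allow for. With the geometries unchanged, a better level, ωB97M-V/def2-TZVP, gives this step a reaction energy of -4.3 kcal/mol. Whether the step is uphill or downhill therefore depends on the level. At ωB97M-V/def2-TZVP the median reaction energy for this step's class would be about -21 kcal/mol in place of -14.4 kcal/mol. At ωB97M-V/def2-TZVP the median reaction energy for the Diels-Alder reaction of an azine with an alkene would be about -12 kcal/mol in place of -5.7 kcal/mol.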